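`c1coc([C:2]([O:1][CH2:7][C:9]#[CH:3])=[CH2:5])n1`

An oxazole ring and an ether oxygen sit on the carbon C2, and a terminal methylene carbon, C5, stands next to it, in the step `c1coc([C:2]([O:1][CH2:7][C:9]#[CH:3])=[CH2:5])n1>>c1coc([C:2](=[O:1])[CH2:5][CH:3]=[C:9]=[CH2:7])n1`.

The step drawn here, read from left to right, is a propargyl Claisen-type [3,3]-sigmatropic rearrangement to an allene.

What is the reactant? It is an enol ether. C2 carries a double bond to C5, a single bond to the oxygen O1, and the oxazole ring, joined through the ring carbon that lies between the ring oxygen and the ring nitrogen. That ring has five atoms and is drawn the same on both sides.

What hangs on the oxygen? O1 bears a propargyl group: the methylene carbon C7, then the alkyne carbon C9, which is triple-bonded to the terminal carbon C3. C3 carries one hydrogen, and C9 carries none.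

Which atoms take part? The chain runs C5, C2, O1, C7, C9, C3, and its two ends are unbonded in the reactant. At the transition state these six reacting atoms form a ring.

Which bonds change? C5-C3 forms, a new carbon-carbon bond between the two ends of the chain. O1-C7 breaks, and the oxygen parts from the propargyl carbon. C2-O1 rises to a double bond, and C5-C2 drops to a single bond. C7-C9 rises to a double bond, and C9-C3 drops to a double bond.

What is new in the product? `[CH2:7]=[C:9]=[CH:3][CH2:5][C:2](=[O:1])c1ncco1` holds a ketone, with O1 as the carbonyl oxygen on C2, and an allene, with C9 at its centre. C5 is now a methylene link between the ketone and the allene.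

B3LYP-D3(BJ)/def2-SVP, gas phase, for energies, geometries and harmonic frequencies alike; in this class one molecule passes through the saddle point, and both barriers count from the reactant at its lowest located minimum.

Vibrations keep half a quantum each even at absolute zero: the zero-point energy; its change on the way to the saddle point goes into the barrier.

This reaction's barrier: 23.2 kcal/mol in electronic energy, 22.0 kcal/mol with zero-point energy; the correction is -1.2 kcal/mol.

In the 177 reactions counted for this class the median correction is -1.8 kcal/mol, four in five from -2.0 kcal/mol to -1.1 kcal/mol.

Taking 1.8 kcal/mol off the electronic barrier of each of these reactions gave the one with zero-point energy to within 0.7 kcal/mol in at least four cases in five: the margin to keep.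

Here: 21.4 kcal/mol with the median correction, 22.0 kcal/mol by the calculation: 0.6 kcal/mol apart, inside the margin.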